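In `N[NH:3][C:7](=[O:8])[C:1](=O)ON` two carbonyl carbons stand side by side in a short chain, and C7 lies between C1 and N3. C1 bears a carbonyl oxygen and an aminooxy group, attached through its oxygen atom. C7 bears the carbonyl oxygen O8. N3 bears one hydrogen and an amino group, and its bond to C7 makes it the nitrogen next to the second carbonyl carbon. The reaction as drawn is `NO[C:1](=O)[C:7](=[O:8])[NH:3]N>>[O+:8]#[C-:7].NO[C:1](=O)[NH:3]N`. Its class: steps of two public data sets, computed anew, in which bonds between the same elements form, break and change their order in the same pattern.

The drawing takes one carbon and one oxygen out of the chain, and these are C7 and O8. Two bonds break, and both of them end at C7: C7-C1 is lost, and N3-C7 is lost. One bond forms: N3-C1, a new bond between two atoms that are joined through C7 in the reactant. C7-O8 is drawn as a double bond in the reactant and as a triple bond in `[C-:7]#[O+:8]`, carbon monoxide, where C7 carries a formal negative charge and O8 a formal positive charge. The aminooxy group, the carbonyl oxygen on C1, the hydrogen on N3 and the amino group on N3 take no part in the bond changes. At the saddle point three of the four labelled atoms, C1, C7 and N3, form a ring, and the changing C7-O8 bond lies outside it. What is new in the other product, `N[NH:3][C:1](=O)ON`, is the N3-C1 bond: C1 now bears N3 in the place of C7.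

The geometries come from B3LYP-D3(BJ)/def2-SVP; the barriers, electronic energies in the gas phase, count from the minimum at the reactant end of the path. -0.3 kcal/mol: by so much this step's barrier moves from M06-2X/def2-TZVP, 61.6 kcal/mol, to ωB97M-V/def2-TZVP, 61.3 kcal/mol. Eight of ten of the 58 steps of its class computed alike show a move between -0.9 kcal/mol and +0.8 kcal/mol, with a median of +0.1 kcal/mol: this step lies inside that span. Between M06-2X/def2-TZVP and ωB97M-V/def2-TZVP the class's median move is small, +0.1 kcal/mol: on a next step of this class computed alike it is the allowance that counts: 1.0 kcal/mol around the barrier at M06-2X/def2-TZVP with the median added, as in eight of ten or more of these steps. On this step itself 61.6 kcal/mol with the median added gives 61.7 kcal/mol, 0.4 kcal/mol from the 61.3 kcal/mol at ωB97M-V/def2-TZVP: within that allowance; with nothing added the two barriers lie 0.3 kcal/mol apart; this step is one of the 58 steps counted.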